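`COC[N:9]=[N+:1]=[N-:4].CO[C:2](C)=[CH2:5]`

Question: what does exchanging the methoxy group on C2 of the alkene for a formyl group do to the barrier of its cycloaddition with the azide, and what differs at the transition state?

Answer: the two members are drawn as `COC[N:9]=[N+:1]=[N-:4].CO[C:2](C)=[CH2:5]>>COC[N:9]1[N:1]=[N:4][CH2:5][C@:2]1(C)OC` for the methoxy member and `COC[N:9]=[N+:1]=[N-:4].C[C:2](C=O)=[CH2:5]>>COC[N:9]1[N:1]=[N:4][CH2:5][C@:2]1(C)C=O` for the formyl member. In both, N9 carries the methoxymethyl group, N1 stands in the middle of the azide and N4 is its free end. On the alkene, C5 is a bare methylene end, and C2 carries a methyl group and the group that varies. Two bonds form, N9-C2 and N4-C5, and C2-C5 and N9-N1 each drop to a single bond, so a ring of five atoms closes through N9, N1, N4, C5 and C2. The one change thus stands on an atom that gains a bond: the methoxy group is joined to C2 through its oxygen, the formyl group through its carbon.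

The forecaster reasoned that the formyl group would pull electron density out of the double bond and leave a large empty-orbital coefficient on C5, where N4 would attack. It expected the methoxy group to raise the filled orbital of the alkene, but it thought an alkyl azide too weak an acceptor for that pairing to gain as much. It concluded that the formyl member should have the lower barrier, and it guessed a size for the gap.

Energies are given in electronic energy at ωB97M-V/def2-TZVP//B3LYP-D3(BJ)/def2-SVP in the gas phase and a barrier is counted from the separated molecules, unless something else is named. The blind forecast that the formyl member would have the lower barrier holds: the barrier in electronic energy above the separated molecules at ωB97M-V/def2-TZVP//B3LYP-D3(BJ)/def2-SVP in the gas phase for the methoxy member, 21.1 kcal/mol, is higher than that for the formyl member, 19.1 kcal/mol. On the size of the gap, the blind forecast of 2.5 kcal/mol for the gap by which the formyl member would lie below the other, both barriers taken in electronic energy above the separated molecules at ωB97M-V/def2-TZVP//B3LYP-D3(BJ)/def2-SVP in the gas phase, came out 0.5 kcal/mol too large, which counts as a hit. Going from one member to the other, the barrier in electronic energy above the separated molecules at ωB97M-V/def2-TZVP//B3LYP-D3(BJ)/def2-SVP in the gas phase of the methoxy member lies 2.0 kcal/mol above that of the formyl member. For a second reading of the two barriers, the barrier in electronic energy above the separated molecules at B3LYP-D3(BJ)/def2-SVP in the gas phase for the methoxy member, 13.8 kcal/mol, is higher than that for the formyl member, 12.2 kcal/mol.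

Now the transition states themselves. For these, by bond order is meant the Wiberg bond order in the IAO basis, by charge the IAO charge, at B3LYP-D3(BJ)/def2-SVP. The transition state is early in both members. The changed group stands on C2. The next bond to ask about is N9-C2. The share of its change in bond order that N9-C2 has made at the transition state of the methoxy member, 24%, is smaller than that at the transition state of the formyl member, 30%. At the other end of the azide, the two members are about the same in the share of its change in bond order that N4-C5 has made and the charge on N4, all at the transition state. Within one member the two new bonds can also be set against each other: at the transition state of the methoxy member, N4-C5 is further along than N9-C2.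

The two atoms of N9-C2 carry charges as well. The charge on N9 at the transition state of the formyl member, -0.22 e, is more positive than that at the transition state of the methoxy member, -0.29 e, and the charge on C2 at the transition state of the formyl member, 0.02 e, is more negative than that at the transition state of the methoxy member, 0.27 e.

The step ends at the closed ring, and there the reaction energy in electronic energy between the separate, relaxed molecules of the two sides at ωB97M-V/def2-TZVP//B3LYP-D3(BJ)/def2-SVP in the gas phase for the formyl member, -28.1 kcal/mol, is higher than that for the methoxy member, -30.2 kcal/mol.

One reacting atom remains, the methylene end. The charge on C5 at the transition state of the methoxy member, -0.34 e, is more negative than that at the transition state of the formyl member, -0.27 e. Does the charge on C5 go along with the barrier in this pair?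

In this pair the lower barrier in electronic energy above the separated molecules at ωB97M-V/def2-TZVP//B3LYP-D3(BJ)/def2-SVP in the gas phase goes with the less negative charge on C5 at the transition state.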